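How does the boron get from one end of this nitro-bearing chain to the other, and what does the trip cost?

Start with the drawing: `CO[B:5](OC)[CH2:3]/[CH:2]=[CH:6]/[N+](=O)[O-]>>CO[B:5](OC)[C@@H:6]([N+](=O)[O-])[CH:2]=[CH2:3]`. On the left, B5 carries two methoxy groups and sits on the methylene carbon C3. C3 is joined to C2, C2 is double-bonded to C6, and C6 carries the nitro group. On the right, B5 sits on C6, right beside the nitro group, and C3 has become a terminal methylene carbon. Reading the two sides against each other, one bond forms, B5-C6, and one breaks, B5-C3. C3-C2 rises to a double bond and C2-C6 drops to a single bond. As drawn, from left to right, this step is a 1,3-borotropic shift of an allylboron compound.

One convention for everything below: bond orders are Wiberg bond orders in the IAO basis and charges are IAO charges, at B3LYP-D3(BJ)/def2-SVP.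

A forecaster with only the drawing would start from two features. The forecaster reasoned that the methoxy oxygens would donate into the empty p orbital of boron and blunt its Lewis acidity. It reasoned that the nitro group would pull density from the alkene, and it thought this would make C6 a poorer target for an electrophilic boron. The forecaster concluded that both features would push the barrier up. The forecaster assumed that the product would be less stable than the reactant, with the nitro group out of conjugation. The forecaster inferred that an uphill step would mean a late transition state. It expected B5-C6 to be further along toward its final bond order than B5-C3, and it pictured B5-C6 already short while B5-C3 would be stretched.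

Now the geometry. For reference, the path has a B5-C3 distance of 1.60 Å at the reactant end of the path and a B5-C6 distance of 1.63 Å at the product end of the path. The optimised saddle point has a single imaginary frequency of 461i cm-1, and it shows lengths of 1.93 Å for B5-C6 and 2.01 Å for B5-C3 at the transition state. The forecast of 2.00 Å for B5-C6 was 0.07 Å too long, which counts as a hit. On the breaking bond, the forecast of 2.20 Å for B5-C3 was 0.19 Å too long.

How far has each bond travelled by then? The same structure carries a bond order of 0.42 for B5-C6 and a bond order of 0.37 for B5-C3. B5-C6 has covered 47% of the way to its product bond order, and B5-C3 has covered 60% of the way to its product bond order. The blind forecast that B5-C6 would be further along than B5-C3 at the transition state has the numbers leaning against it: they put B5-C3 ahead, though not by enough on every measure for a firm call. Inside the chain, the saddle point has a bond order of 1.40 for C3-C2 at the transition state and a bond order of 1.18 for C2-C6.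

Where does the saddle point lie between the two ends? On average the two forming and breaking bonds stand at 54% of their change in bond order, and the saddle point is central. Along the path the bonds change in one stage.

How high is the climb, then? For the energies, unless something else is named, an energy here is a free energy (low modes after Grimme, 1 atm) at ωB97M-V/def2-TZVP on geometries from B3LYP-D3(BJ)/def2-SVP in the gas phase, and a barrier is counted from the minimum at the reactant end of the path. The calculation gives a barrier in free energy (low modes after Grimme, 1 atm) above the minimum at the reactant end of the path at ωB97M-V/def2-TZVP//B3LYP-D3(BJ)/def2-SVP in the gas phase that comes to 39.1 kcal/mol. The blind forecast of 32.0 kcal/mol for the barrier in free energy (low modes after Grimme, 1 atm) above the minimum at the reactant end of the path at ωB97M-V/def2-TZVP//B3LYP-D3(BJ)/def2-SVP in the gas phase was 7.1 kcal/mol too low.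

Where does the step end? It ends with a reaction energy of 6.7 kcal/mol in free energy (low modes after Grimme, 1 atm) between the minima at the two ends of the path at ωB97M-V/def2-TZVP//B3LYP-D3(BJ)/def2-SVP in the gas phase.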